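In `C1c2c(c(O)nc(NC(c3ccc(cc3)-[c:2]3[n:8][n:9][c:11](C)[n:5][n:6]3)=O)n2)CC1.[CH2:10]=[CH:3]OC>>[N:9]1[C@:11]2(C)[N:5]=[N:6][C@@:2]([N:8]=1)(c1ccc(C(=O)Nc3nc(O)c4CCCc4n3)cc1)[CH2:10][C@H:3]2OC`, the two ring carbons that react carry different groups: C11 bears a methyl group, and C2 bears a benzene ring with an amide group in its para position. Each of these carbons sits between two ring nitrogens, N9 and N5 beside C11, N8 and N6 beside C2. On the alkene of the methyl vinyl ether, C3 bears the methoxy group and C10 is a methylene end.

The reaction is a cycloaddition of an alkene to a tetrazine, as far as the bicycle that still holds nitrogen.

Two bonds form, C2-C10 and C11-C3. C10-C3 drops to a single bond, while N9-N8 and N6-N5 rise to double bonds. In the product, C2 and C11 each carry four single bonds.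

The two ends of the alkene differ, and so do the two ring carbons. This leaves several questions open. Are the two new bonds equally long at the transition state? How far has each changed in bond order? Do the ring bonds at C2 and at C11 differ? Which partner gives up charge?

GFN2-xTB yielded the Wiberg bond orders and the charges. The origin of both geometries and energies is the neural network potential OrbMol v2. The potential was trained to match ωB97M-V with def2-TZVPD. A small network taught on similar steps at the potential's target DFT level corrected geometries and energies alike.

Of the two new bonds, C2-C10 in the transition state, 2.00 Å, is shorter than C11-C3, 2.21 Å. The computed structure shows a C2-C10 bond order of 0.40 in the transition state and a C11-C3 bond order of 0.25. The alkene bond shows a C10-C3 bond order of 1.44. On the C2 side of the ring, the computation finds an N8-C2 bond order of 1.18 and a C2-N6 bond order of 1.19. On the C11 side, the ring has a C11-N9 bond order of 1.24 and a C11-N5 bond order of 1.25. Between the nitrogens stand an N9-N8 bond order of 1.56 and an N6-N5 bond order of 1.54.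

As for the flow of charge, the methyl vinyl ether has given up electron density at the saddle point. In the other partner, the substrate has taken up electron density at the transition state.

How high is the barrier, and where does the step end?

Barriers are counted from the complex of the two partners, in gas-phase electronic energy.

The calculation yields a 21.8 kcal/mol barrier. The start is one located arrangement of the partners, in one conformer, which need not be the lowest.

For the step as drawn, the computed balance is a -10.1 kcal/mol reaction energy, between the two end minima.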